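Which bonds have to be made and broken, and between which labelled atoms, in `C/[CH:2]=[CH:5]/[CH:7]=[CH:8]/Cl.FC(F)(F)[CH:1]=[O:9]>>C[C@@H:2]1[CH:5]=[CH:7][C@H:8](Cl)[C@@H:1](C(F)(F)F)[O:9]1`?

The step drawn here, read from left to right, is a hetero-Diels-Alder reaction of a diene with a heterodienophile.

Two bonds form: C8-C1 and C2-O9. Four others change their order as drawn. C5-C2 drops to a single bond, C8-C7 drops to a single bond, and C1-O9 drops to a single bond, while C7-C5 rises to a double bond.

What are the two molecules? The diene `C/[CH:2]=[CH:5]/[CH:7]=[CH:8]/Cl` is an open chain of five carbon atoms. Its double bonds lie between C2 and C5 and between C7 and C8, both drawn trans, and a single bond joins C5 to C7. The heterodienophile `[O:9]=[CH:1]C(F)(F)F` is trifluoroacetaldehyde, whose carbon-oxygen double bond joins C1 to O9.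

What sits at the reacting atoms? C2 bears a methyl group and a hydrogen, and it is one end of the diene. C8, the other end, bears a chlorine and a hydrogen. C1 bears the trifluoromethyl group and a hydrogen, and O9 bears no substituent. C5 and C7 each carry a hydrogen alone.

What is new in the product? The molecule `C[C@@H:2]1[CH:5]=[CH:7][C@H:8](Cl)[C@@H:1](C(F)(F)F)[O:9]1` holds a ring of six atoms, closed by the oxygen link from C2 to O9 and the carbon link from C8 to C1. The ring keeps one double bond, between C5 and C7. C2, C8 and C1 are now stereocentres, each drawn with a defined configuration, and the chlorine and the trifluoromethyl group stand on neighbouring ring atoms.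

What shape does the step pass through? At the saddle point the reacting atoms form a ring of six atoms, and the transition state is exo.

Both barriers are electronic energies in the gas phase, counted from the separated molecules, on geometries from B3LYP-D3(BJ)/def2-SVP.

From M06-2X/def2-TZVP to ωB97M-V/def2-TZVP this step's barrier goes from 17.8 kcal/mol to 17.5 kcal/mol: by -0.3 kcal/mol.

That move has a median of -0.2 kcal/mol in its class (638 steps computed alike) and runs from -1.2 kcal/mol to +0.8 kcal/mol in eight of ten: this step lies inside that span.

Between M06-2X/def2-TZVP and ωB97M-V/def2-TZVP the class's median move is small, -0.2 kcal/mol: on a next step of this class computed alike it is the allowance that counts: 1.0 kcal/mol around the barrier at M06-2X/def2-TZVP with the median added, as in eight of ten or more of these steps.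

Held against this step: the sum, 17.6 kcal/mol, lies 0.1 kcal/mol from the barrier at ωB97M-V/def2-TZVP, 17.5 kcal/mol: inside the allowance.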